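`O=[S:3]1(=O)[CH2:8][CH:9]=[C:6](c2ccccc2F)[CH2:7]1`

Sulfur S3 carries two oxygens, each drawn with a double bond, and sits in a five-membered ring between two methylene carbons, C7 and C8. Beside those methylene carbons lie the two ends of the ring's carbon-carbon double bond: C7 is attached to C6, and C8 is attached to C9. C9 carries one hydrogen. C6 carries the aryl group, a benzene ring with a fluorine on the carbon next to the point of attachment. The two sulfur-carbon bonds of the ring therefore have different neighbours: one lies beside the aryl-bearing carbon, the other beside the carbon with the hydrogen. The reaction as drawn is `O=[S:3]1(=O)[CH2:8][CH:9]=[C:6](c2ccccc2F)[CH2:7]1>>O=[S:3]=O.Fc1ccccc1[C:6]([CH:9]=[CH2:8])=[CH2:7]`. As drawn, from left to right, this step is a cheletropic loss of sulfur dioxide from a 3-sulfolene to a diene.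

Two bonds break, and both are at sulfur. C8-S3 breaks, and C7-S3 breaks. S3 departs with its two oxygens as sulfur dioxide, and the five-membered ring is lost. The four carbons C8, C9, C6 and C7 stay joined in one open chain, and three of their bonds change order. C9-C6 drops to a single bond. C8-C9 rises to a double bond, and C6-C7 rises to a double bond. The new chain is a diene with a methylene group at each end, C8 and C7, each of them now bearing two hydrogens and a double bond to its carbon neighbour. The aryl group with its fluorine stays on C6, and the single hydrogen stays on C9.

The geometries come from B3LYP-D3(BJ)/def2-SVP; the barriers, electronic energies in the gas phase, count from the reactant at its lowest located minimum. 20.3 kcal/mol at B3LYP-D3(BJ)/def2-SVP, 25.2 kcal/mol at B3LYP-D3(BJ)/def2-TZVP: this step's barrier moves by +4.9 kcal/mol between the two. Its class, 477 steps computed alike, has a median of +5.2 kcal/mol for that change, with eight of ten from +3.7 kcal/mol to +6.3 kcal/mol: this step lies inside that span. A next step of this class computed alike: its barrier at B3LYP-D3(BJ)/def2-SVP plus the class's median, give or take 1.5 kcal/mol, is what to expect at B3LYP-D3(BJ)/def2-TZVP: it held in eight of ten or more of these steps. On this step itself 20.3 kcal/mol with the median added gives 25.5 kcal/mol, 0.3 kcal/mol from the 25.2 kcal/mol at B3LYP-D3(BJ)/def2-TZVP: within that allowance. On the same geometries the more reliable ωB97M-V/def2-TZVP gives this step a barrier of 33.5 kcal/mol.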